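Two reactions for these notes, the 3-chlorophenyl member `Clc1cccc([N:6]=[N+:7]=[N-:5])c1.N#C[C:3](C#N)=[CH2:9]>>N#C[C:3]1(C#N)[N:5]=[N:7][N:6](c2cccc(Cl)c2)[CH2:9]1` and the ethyl member `CC[N:6]=[N+:7]=[N-:5].N#C[C:3](C#N)=[CH2:9]>>CC[N:6]1[N:7]=[N:5][C:3](C#N)(C#N)[CH2:9]1`.

One class holds both reactions shown: taken from left to right as drawn, either one is a 1,3-dipolar cycloaddition of an azide to an alkene.

The one change: the group on N6 is a 3-chlorophenyl ring in the 3-chlorophenyl member and an ethyl group in the ethyl member. On the left-hand side of each stands an organic azide, a chain of three nitrogens, N6, N7 and N5, with the group on N6 and with N5 at the free end; the drawing puts a formal plus on N7 and a formal minus on N5. Beside it stands the same alkene in both members, with two cyano groups on C3 and a methylene end at C9. The right-hand side of each is one molecule, a five-membered ring of N6, N7, N5, C3 and C9, with no formal charges. Its new bonds are N6-C9 and N5-C3. The double bond between C9 and C3 is gone: C9-C3 drops to a single bond. The azide chain is drawn with two double bonds; in the ring, N6 and N7 are joined by a single bond, N7 and N5 by a double bond. The changed group sits directly on N6, an atom that takes on a new bond: on the open chain at left, on the ring at right. The 3-chlorophenyl group is attached through a ring carbon, with its chlorine meta to that carbon, away from the atoms whose bonds change. The ethyl group is attached through its methylene carbon.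

The level B3LYP-D3(BJ)/def2-SVP and electronic energy are common to the four reaction energies; reactants and products keep their gas-phase structures, and the solvent model is applied to these in a single-point calculation; either member's reaction energy is a difference between the separate, relaxed molecules of the two sides: right-hand side less left-hand side; a difference of 1.0 kcal/mol or less is too close to call; above that, the lower reaction energy is the more negative or less positive one.

The 3-chlorophenyl member has a reaction energy of -16.5 kcal/mol in the gas phase, the ethyl member one of -18.7 kcal/mol; the two differ by 2.2 kcal/mol, with the ethyl member the lower.

In a conductor-like polarizable continuum model of toluene the 3-chlorophenyl member shows a reaction energy of -16.7 kcal/mol, the ethyl member one of -19.0 kcal/mol; the difference comes to 2.3 kcal/mol, and the lower value belongs to the ethyl member.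

The difference, the ethyl member's reaction energy less the 3-chlorophenyl member's, is what a formal exchange would cost or give: the ethyl member's reaction forwards together with the 3-chlorophenyl member's backwards.

The shifts from the gas phase to the conductor-like model of toluene are -0.2 kcal/mol (the 3-chlorophenyl member) and -0.3 kcal/mol (the ethyl member); that takes the difference from -2.2 kcal/mol to -2.3 kcal/mol: a change of 0.1 kcal/mol.

For 837 counted pairs from 758 reactions of the class, 0.3 kcal/mol is the median size of a difference's change, 0.5 kcal/mol that of a reaction energy's shift; in eight pairs out of ten the change is 0.7 kcal/mol or less; a lower member can be named in the gas phase in 574 pairs: in the conductor-like model of toluene the same member is lower in 541, the other in none, and the call is too close in 33; the pairs counted for the class include this pair.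

For one more pair from the class, the difference in the gas phase is kept as the estimate in the conductor-like model of toluene, with 0.7 kcal/mol either way covering eight cases out of ten; in 541 of the 574 ranked pairs the lower member stays the same; single reaction energies are shifted more, but less than twice as much: 0.5 kcal/mol against 0.3 kcal/mol in the median; the 0.7 kcal/mol reflects how the differences scatter, not how accurate the continuum model is.

This pair's own difference changes by 0.1 kcal/mol between the two settings, within the rule's 0.7 kcal/mol; and the ethyl member keeps the lower reaction energy from the gas phase to the conductor-like model of toluene.

How often such an estimate holds was counted on some computed cases of the class; for further cases it may hold less often.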